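Can acetic acid add across the double bond of an enamine by giving its acetyl carbon to one alkene carbon and its hydroxyl oxygen to the other, all within one four-membered ring? The drawn reaction is `C[C:4](=O)[OH:9].C/[CH:8]=[CH:1]\N>>C[C:4](=O)[C@H:1](N)[C@H:8](C)[OH:9]`.

Read the structures. In `C[C:4](=O)[OH:9]`, C4 is the carbonyl carbon; it carries a methyl group, the carbonyl oxygen and the hydroxyl oxygen O9. In `C/[CH:8]=[CH:1]\N`, C1 is the alkene carbon that bears the amino group, and C8 is the alkene carbon that bears the methyl group. In the product `C[C:4](=O)[C@H:1](N)[C@H:8](C)[OH:9]`, C4 is bonded to C1 and O9 is bonded to C8, and O9 still holds its hydrogen. So C4-C1 forms, O9-C8 forms, and C4-O9 breaks. C1-C8 drops to a single bond. The four reacting atoms C4, C1, C8 and O9 make up the ring at the saddle point, and the product side is one molecule, an amino ketone with a hydroxyl group next door.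

What is open? How close have the two partners come at the saddle point, and how much of the acid's own carbon-oxygen bond is left there? Is one of the new bonds further along than the other?

For the geometry, the calculation gives C4-C1 at 1.84 Å and O9-C8 at 2.01 Å and C4-O9 at 1.62 Å at the transition state. A word on the bookkeeping is needed next: charges are IAO charges and bond orders are Wiberg bond orders in the IAO basis, at B3LYP-D3(BJ)/def2-SVP on the data set's geometries. For the two new bonds the calculation finds that the bond order of C4-C1 at the transition state, 0.56, is larger than that of O9-C8, 0.32. In terms of each bond's own change, C4-C1 stands at 59% of its change in bond order at the transition state, and O9-C8 stands at 34% of its change in bond order. Put side by side, C4-C1 is further along than O9-C8 at the transition state. For the bond of the acid, the calculation gives a C4-O9 bond order of 0.65 at the transition state, and C4-O9 stands at 41% of its change in bond order. The former double bond shows a C1-C8 bond order of 1.22.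

Does the saddle point look like the reactants or like the product? The calculation says that on average the three forming and breaking bonds stand at 45% of their change in bond order at the transition state, and the saddle point is central.

Where does the charge sit in this ring? The calculation puts a charge of 0.45 e on C4 at the transition state and a charge of -0.56 e on O9. On the alkene carbons it gives a charge of -0.11 e on C1 and a charge of 0.10 e on C8.

Now the price of the four-membered ring. On conventions, energies are given in electronic energy at B3LYP-D3/TZVP in the gas phase, unless something else is named, and a barrier is counted from the separate reactants, each as the data set optimised it on its own. The energies are the RGD1 data set's own, at B3LYP-D3/TZVP; the set assigned the saddle point to this reaction with a trained classifier and reports no path followed from it at a DFT level; bond orders and charges are ours, at B3LYP-D3(BJ)/def2-SVP on the data set's geometries. For the forward direction the calculation gives a 48.9 kcal/mol barrier in electronic energy at B3LYP-D3/TZVP in the gas phase (above the separate reactants, each as the data set optimised it on its own). How do the two sides compare? The calculation gives a reaction energy of -4.5 kcal/mol in electronic energy at B3LYP-D3/TZVP in the gas phase (between the molecules of the two sides, each as the data set optimised it on its own). For the way back, it gives a reverse barrier of 53.4 kcal/mol in electronic energy at B3LYP-D3/TZVP in the gas phase (above the product as the data set optimised it on its own).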